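In the reaction `F[C@@H:9]1[CH2:5][C:4](c2ccccc2)=[N:6]1>>F/[CH:9]=[N:6]/[C:4](c1ccccc1)=[CH2:5]`, the four-membered ring of the reactant consists of C4, C5, C9 and N6. A fluorine atom and a hydrogen sit on C9, which is a stereocentre as drawn and is bonded to both C5 and N6. A phenyl group sits on C4, the carbon of the ring's carbon-nitrogen double bond, and C5 is a methylene group between C4 and C9. As drawn, from left to right, this step is a four-electron ring opening of a 1-azetine. Reading the two sides against each other, C5-C9 breaks, N6-C9 rises to a double bond, C5-C4 rises to a double bond, and C4-N6 drops to a single bond. The product is an open chain in which N6 links the fluorinated carbon C9 to C4, which still bears the phenyl group and now ends in a methylene group at C5.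

How high is the barrier of this step, and what does that word mean here? One saddle point can be quoted as several numbers, all correct, and each depends on what is counted. Which number belongs to which kind of energy, and where do the numbers stand when the level of theory is exchanged?

The level is ωB97M-V/def2-TZVP//B3LYP-D3(BJ)/def2-SVP in the gas phase and the energies are given in electronic energy, unless something else is named; a barrier is counted from the reactant at its lowest located minimum. On this footing the calculation gives a barrier in electronic energy above the reactant at its lowest located minimum at ωB97M-V/def2-TZVP//B3LYP-D3(BJ)/def2-SVP in the gas phase that comes to 30.6 kcal/mol. Including the zero-point energy yields a barrier in electronic energy with zero-point energy above the reactant at its lowest located minimum at ωB97M-V/def2-TZVP//B3LYP-D3(BJ)/def2-SVP in the gas phase that comes to 29.0 kcal/mol. Enthalpy is the next kind of energy, and for it the calculation has a barrier in enthalpy above the reactant at its lowest located minimum at ωB97M-V/def2-TZVP//B3LYP-D3(BJ)/def2-SVP in the gas phase that comes to 28.9 kcal/mol. Free energy, taken with all modes harmonic, brings a barrier in free energy (harmonic, 1 atm) above the reactant at its lowest located minimum at ωB97M-V/def2-TZVP//B3LYP-D3(BJ)/def2-SVP in the gas phase that comes to 29.2 kcal/mol. Stated as a shift on the level of the geometries, going from electronic energy to free energy (harmonic, 1 atm) at B3LYP-D3(BJ)/def2-SVP in the gas phase lowers the barrier, counted from the reactant at its lowest located minimum, by 1.5 kcal/mol. Where the low modes are handled after Grimme, the free energy shows a barrier in free energy (low modes after Grimme, 1 atm) above the reactant at its lowest located minimum at ωB97M-V/def2-TZVP//B3LYP-D3(BJ)/def2-SVP in the gas phase that comes to 29.0 kcal/mol. The standard state of a free energy names the reference to which each species is referred, a pressure for a gas and a concentration for a dissolved species. Referred to a concentration, the harmonic free energy stands as a barrier in free energy (harmonic, 1 M) above the reactant at its lowest located minimum at ωB97M-V/def2-TZVP//B3LYP-D3(BJ)/def2-SVP in the gas phase that comes to 29.2 kcal/mol, and the free energy with low modes after Grimme as a barrier in free energy (low modes after Grimme, 1 M) above the reactant at its lowest located minimum at ωB97M-V/def2-TZVP//B3LYP-D3(BJ)/def2-SVP in the gas phase that comes to 29.0 kcal/mol.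

The level of theory is the other thing the number depends on. The geometries stay fixed for this comparison, and only the single-point energy is exchanged. What does each level give? With the saddle point and the minima on both sides kept as optimised at B3LYP-D3(BJ)/def2-SVP, the barrier in electronic energy above the reactant at its lowest located minimum in the gas phase comes to 27.6 kcal/mol at B3LYP-D3(BJ)/def2-SVP, 28.1 kcal/mol at B3LYP-D3(BJ)/6-31G(d), 30.8 kcal/mol at M06-2X/6-311+G(d,p), 29.5 kcal/mol at PBE0-D3(BJ)/def2-TZVP and 30.6 kcal/mol at ωB97M-V/def2-TZVP. One of these levels keeps the functional of the geometries and exchanges the basis set: in electronic energy in the gas phase, the change from B3LYP-D3(BJ)/def2-SVP to B3LYP-D3(BJ)/6-31G(d)//B3LYP-D3(BJ)/def2-SVP moves the barrier, counted from the reactant at its lowest located minimum, by 0.5 kcal/mol, which counts as about the same. Two others exchange both functional and basis set: in electronic energy in the gas phase, the change from B3LYP-D3(BJ)/def2-SVP to M06-2X/6-311+G(d,p)//B3LYP-D3(BJ)/def2-SVP raises the barrier, counted from the reactant at its lowest located minimum, by 3.2 kcal/mol, and in electronic energy in the gas phase, the change from B3LYP-D3(BJ)/def2-SVP to PBE0-D3(BJ)/def2-TZVP//B3LYP-D3(BJ)/def2-SVP raises the barrier, counted from the reactant at its lowest located minimum, by 2.0 kcal/mol.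

Where does the step lead? The ring opening has a reaction energy in electronic energy between the minima at the two ends of the path at ωB97M-V/def2-TZVP//B3LYP-D3(BJ)/def2-SVP in the gas phase that comes to -2.3 kcal/mol. The geometry's own level gives a reaction energy in electronic energy between the minima at the two ends of the path at B3LYP-D3(BJ)/def2-SVP in the gas phase that comes to -6.6 kcal/mol.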